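What stands on the reacting atoms as drawn? The reaction reads `C[S:8]C.CCC[C@@H:4](C)[Cl:3]>>CCC[C@H:4](C)[S+:8](C)C.[Cl-:3]`. C4 carries a hydrogen, a methyl group, a propyl chain and Cl3. S8 carries two methyl groups and no charge on the left, and on the right it bears a formal positive charge. Cl3 ends as a free chloride anion. S8-C4 forms and C4-Cl3 breaks, and two neutral molecules become a cation and an anion. As drawn, from left to right, this step is a bimolecular alkylation of a sulfide by an alkyl halide to a sulfonium salt.

What might one expect from these structures alone? The forecaster reasoned that charge would be created along the path. It expected this separation to cost energy even in a polar medium, and it concluded that the products should lie above the reactants. The forecaster argued that the barrier had to exceed a positive reaction energy. It also expected the methyl group and the propyl chain on a secondary carbon to slow the approach of the sulfur. The forecaster judged that inversion at such a carbon would add a further intrinsic cost on top of the reaction energy.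

How high is the saddle point, and from what zero is its height counted? Those terms have to be fixed before any figure means something: barriers are counted from the separated molecules; unless something else is named they are given in electronic energy, in a conductor-like polarizable continuum model of acetonitrile, at ωB97M-V/def2-TZVP//B3LYP-D3(BJ)/ma-def2-SVP (with p functions on hydrogen); the geometries were optimised in that medium too. The calculation gives a barrier in electronic energy above the separated molecules at ωB97M-V/def2-TZVP//B3LYP-D3(BJ)/ma-def2-SVP (with p functions on hydrogen) in a conductor-like polarizable continuum model of acetonitrile that comes to 22.2 kcal/mol. On the height of the saddle point, the blind forecast of 25.0 kcal/mol for the barrier in electronic energy above the separated molecules at ωB97M-V/def2-TZVP//B3LYP-D3(BJ)/ma-def2-SVP (with p functions on hydrogen) in a conductor-like polarizable continuum model of acetonitrile lies 2.8 kcal/mol over the calculated value.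

What has to be known next is the kind of energy in which that barrier is quoted. Zero-point energy leads to a barrier in electronic energy with zero-point energy above the separated molecules at ωB97M-V/def2-TZVP//B3LYP-D3(BJ)/ma-def2-SVP (with p functions on hydrogen) in a conductor-like polarizable continuum model of acetonitrile that comes to 21.9 kcal/mol. Enthalpy brings a barrier in enthalpy above the separated molecules at ωB97M-V/def2-TZVP//B3LYP-D3(BJ)/ma-def2-SVP (with p functions on hydrogen) in a conductor-like polarizable continuum model of acetonitrile that comes to 22.3 kcal/mol. And what does free energy do to the number? Going from electronic energy to free energy (harmonic, 1 atm) at B3LYP-D3(BJ)/ma-def2-SVP (with p functions on hydrogen) in a conductor-like polarizable continuum model of acetonitrile raises the barrier, counted from the separated molecules, by 9.6 kcal/mol. The barrier itself stands as a barrier in free energy (harmonic, 1 atm) above the separated molecules at ωB97M-V/def2-TZVP//B3LYP-D3(BJ)/ma-def2-SVP (with p functions on hydrogen) in a conductor-like polarizable continuum model of acetonitrile that comes to 31.8 kcal/mol.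

Can the harmonic picture be trusted for the soft vibrations? The treatment of low modes after Grimme gives each vibration an entropy between that of a harmonic oscillator and that of a free rotor, closer to the rotor the softer the vibration, while zero-point energy and enthalpy stay harmonic. This treatment arrives at a barrier in free energy (low modes after Grimme, 1 atm) above the separated molecules at ωB97M-V/def2-TZVP//B3LYP-D3(BJ)/ma-def2-SVP (with p functions on hydrogen) in a conductor-like polarizable continuum model of acetonitrile that comes to 33.2 kcal/mol.

What of the standard state? The other standard state offers a barrier in free energy (harmonic, 1 M) above the separated molecules at ωB97M-V/def2-TZVP//B3LYP-D3(BJ)/ma-def2-SVP (with p functions on hydrogen) in a conductor-like polarizable continuum model of acetonitrile that comes to 29.9 kcal/mol. With the low modes after Grimme, that standard state offers a barrier in free energy (low modes after Grimme, 1 M) above the separated molecules at ωB97M-V/def2-TZVP//B3LYP-D3(BJ)/ma-def2-SVP (with p functions on hydrogen) in a conductor-like polarizable continuum model of acetonitrile that comes to 31.3 kcal/mol.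

Where does the step lead once the saddle point is passed? Two pairs of end points can be compared: the separate molecules of each side, and the minima that close the path. The step has a 0.2 kcal/mol reaction energy in electronic energy between the separate, relaxed molecules of the two sides at ωB97M-V/def2-TZVP//B3LYP-D3(BJ)/ma-def2-SVP (with p functions on hydrogen) in a conductor-like polarizable continuum model of acetonitrile. The path has a -2.7 kcal/mol reaction energy in electronic energy between the minima at the two ends of the path at ωB97M-V/def2-TZVP//B3LYP-D3(BJ)/ma-def2-SVP (with p functions on hydrogen) in a conductor-like polarizable continuum model of acetonitrile. The path also has a -6.4 kcal/mol reaction energy in electronic energy between the minima at the two ends of the path at B3LYP-D3(BJ)/ma-def2-SVP (with p functions on hydrogen) in a conductor-like polarizable continuum model of acetonitrile. The blind forecast of 12.0 kcal/mol for the reaction energy in electronic energy between the separate, relaxed molecules of the two sides at ωB97M-V/def2-TZVP//B3LYP-D3(BJ)/ma-def2-SVP (with p functions on hydrogen) in a conductor-like polarizable continuum model of acetonitrile lies 11.8 kcal/mol over the calculated value.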